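`C[N+:9]([BH-:4](C1CC1)C1CC1)=[CH2:1]`

Boron B4 carries two cyclopropyl groups and the hydrogen H4, and nitrogen N9 carries a methyl group and the methylene carbon C1, as drawn in `C[N+:9]([BH-:4](C1CC1)C1CC1)=[CH2:1]>>C[N:9]([B:4](C1CC1)C1CC1)[CH3:1]`. The step drawn here, read from left to right, is a hydride shift from boron to carbon in the Lewis adduct of a borane and an imine. The step starts from the Lewis adduct of the borane and the imine, and the B-N bond stays; the saddle point and the path are computed here for that adduct alone, in the gas phase. In the reactant, B4 is four-coordinate, bound to H4, N9 and one ring carbon of each three-membered ring, and it bears the formal negative charge. N9 bears the formal positive charge and is doubly bonded to C1, which holds two hydrogens and no other substituent. B4 and C1 are each bonded to N9 and have no bond to each other in either structure. The hydrogen H4 passes from B4 to C1: the B4-H4 bond breaks and the H4-C1 bond forms. C1-N9 drops to a single bond. With H4, the two hydrogens on C1 make up a new methyl group. The product is a neutral aminoborane, in which B4 is three-coordinate and N9 carries two methyl groups. Neither boron nor nitrogen bears a formal charge in this structure. No structure was relaxed in a solvent model: each such model acts on the gas-phase geometries as they are; the zero of every barrier is the reactant at its lowest located minimum; all barriers rest on electronic energies from B3LYP-D3(BJ)/def2-SVP. In the gas phase this step's barrier is 28.7 kcal/mol; in a conductor-like polarizable continuum model of toluene it is 29.8 kcal/mol: a change of +1.1 kcal/mol. Taking the 108 counted steps of the class together, this change of medium moves the barrier by +1.4 kcal/mol in the median; +1.0 kcal/mol to +1.8 kcal/mol covers eight of ten steps; this step, itself counted, lies within that span. For a further step that belongs to this class, the estimate of the barrier in the conductor-like model of toluene is the value in the gas phase plus 1.4 kcal/mol, in most cases within 0.4 kcal/mol, the span's greatest distance from the median; that margin is on the change of medium alone. Carried out on this step, the rule gives 28.7 kcal/mol plus 1.4 kcal/mol, that is 30.1 kcal/mol, beside 29.8 kcal/mol computed in the conductor-like model of toluene; the two lie 0.3 kcal/mol apart, inside the margin; had nothing been added, 1.1 kcal/mol would lie between the two.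

How often such an estimate holds was counted on some computed cases of the class; for further cases it may hold less often.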